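What happens in this ring closure when the 2-fluorophenyl group on the alkyne is swapped for a pentafluorophenyl group?

Start with the drawing, and take the 2-fluorophenyl member as the reference: `C1CC1[N+:5](=[CH2:2])[O-:4].Fc1ccccc1[C:1]#[CH:6]>>Fc1ccccc1[C:1]1=[CH:6][O:4][N:5](C2CC2)[CH2:2]1`. One partner, `C1CC1[N+:5](=[CH2:2])[O-:4]`, carries a cyclopropyl group on N5, and that nitrogen also holds O4 and the methylene carbon C2. The other partner, `Fc1ccccc1[C:1]#[CH:6]`, is a terminal alkyne: C1 holds the aryl ring and C6 holds a hydrogen. In the pentafluorophenyl member the first partner stays as it is, and the alkyne becomes `Fc1c(F)c(F)c([C:1]#[CH:6])c(F)c1F`. Two bonds form, C2-C1 and O4-C6, and a ring of five atoms closes, while C2-N5 drops to a single bond and C1-C6 drops from a triple to a double bond. The aryl ring is the one thing that varies. It sits directly on C1, an atom that gains a bond, and C6, the atom next to it, gains a bond as well.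

That leaves some open questions. How high is the barrier in each member? What happens at C2-C1, the bond formed at the substituted carbon, and what happens at O4-C6? Where does the step end?

The setting, unless another is named: electronic energy, ωB97M-V/def2-TZVP//B3LYP-D3(BJ)/def2-SVP, the gas phase, with a barrier measured from the separated molecules. On the barrier itself, going from the pentafluorophenyl member to the 2-fluorophenyl member raises the barrier in electronic energy above the separated molecules at ωB97M-V/def2-TZVP//B3LYP-D3(BJ)/def2-SVP in the gas phase by 1.1 kcal/mol, from 11.9 kcal/mol to 13.0 kcal/mol.

Now to the transition states. The bond to ask about at the start is C2-C1, at the atom carrying the aryl ring. In the optimised structures, C2-C1 at the transition state of the 2-fluorophenyl member, 2.21 Å, is shorter than that bond at the transition state of the pentafluorophenyl member, 2.26 Å. The other forming bond is O4-C6, where the 2-fluorophenyl member shows O4-C6 at 2.02 Å at the transition state of the 2-fluorophenyl member, and the pentafluorophenyl member shows O4-C6 at 1.99 Å at the transition state of the pentafluorophenyl member.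

Lengths alone leave the progress of each bond open, and for that we turn to bond orders: the bond orders are of Wiberg's kind, in the IAO basis, at B3LYP-D3(BJ)/def2-SVP. How far has each new bond come within its own member? C2-C1 and O4-C6 are about equally far along at the transition state of the 2-fluorophenyl member, and at the transition state of the pentafluorophenyl member, O4-C6 and C2-C1 are about equally far along. Setting the two members side by side, the two members are about the same in the share of its change in bond order that C2-C1 has made and the share of its change in bond order that O4-C6 has made, all at the transition state. As for the place of the saddle point along the path, the transition state is early in both members.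

The step ends at the closed ring, and there the reaction energy in electronic energy between the separate, relaxed molecules of the two sides at ωB97M-V/def2-TZVP//B3LYP-D3(BJ)/def2-SVP in the gas phase for the pentafluorophenyl member, -53.4 kcal/mol, and that for the 2-fluorophenyl member, -52.5 kcal/mol, are about the same.

Set beside that opening pair of barriers, the barrier in electronic energy above the separated molecules at B3LYP-D3(BJ)/def2-SVP in the gas phase for the pentafluorophenyl member, 7.4 kcal/mol, and that for the 2-fluorophenyl member, 8.3 kcal/mol, are about the same.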